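Question: in `C[c:8]1[c:1](N)o[cH:6][cH:7]1>>C[C:8]1=[CH:7][C@@H:6]2O[C@@:1]21N`, with C1-C6 to be made and C1-C8 and C6-C7 to be reduced to single bonds, what barrier do two kinds of calculation give, and what is to be allowed for on a next step of the same class? This step is classed by the bonds that change in it: a carbon-carbon bond forms, an aromatic carbon-carbon bond becomes a double bond, two aromatic carbon-carbon bonds become single bonds and two aromatic carbon-oxygen bonds become single bonds; the other members are steps that start from one molecule, taken from a public data set and computed anew, that share this pattern. The sorting looks at the changing bonds and at which of them share an atom, at nothing beyond in the molecule; the members hold up to 10 non-hydrogen atoms. The reactant is a furan, a five-membered ring of C1, C8, C7, C6 and one oxygen, with the oxygen lying between C1 and C6. C1 carries an amino group, its neighbour C8 carries a methyl group, and C6 and C7 carry one hydrogen each. C1 and C6 are the two ring carbons attached to the oxygen, and the new bond joins them across the ring. C1-C6 forms, C1-C8 drops to a single bond, C6-C7 drops to a single bond, and C8-C7 rises to a double bond. The product is an isomer of the reactant, a bicycle of two new rings that share C1-C6: a three-membered ring of C1, C6 and the oxygen, and a four-membered ring of C1, C8, C7 and C6. C1 now bears the amino group, the oxygen, C8 and C6; C6 bears its hydrogen, the oxygen, C7 and C1. Both are new stereocentres, drawn with a fixed configuration. Geometries from B3LYP-D3(BJ)/def2-SVP; on them electronic energies in the gas phase, barriers from the minimum at the reactant end of the path. This step's barrier reads 90.3 kcal/mol at B3LYP-D3(BJ)/def2-SVP and 88.3 kcal/mol at ωB97M-V/def2-TZVP, a move by -2.0 kcal/mol. Eight of ten of the 61 steps of its class computed alike show a move between -3.2 kcal/mol and -1.2 kcal/mol, with a median of -2.3 kcal/mol: this step lies inside that span. An estimate for a next step of the class computed alike: its barrier at B3LYP-D3(BJ)/def2-SVP and the class's median on top, 1.1 kcal/mol either way, for the barrier at ωB97M-V/def2-TZVP; eight of ten or more of the counted steps bear that out. This step's own barriers, 90.3 kcal/mol at B3LYP-D3(BJ)/def2-SVP and 88.3 kcal/mol at ωB97M-V/def2-TZVP, differ by 2.0 kcal/mol; once the median is added the distance is 0.3 kcal/mol (the sum: 88.0 kcal/mol): within the allowance. This step is itself among the 61 steps counted.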